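What happens to this four-membered ring when it comes apart, and how far apart do two calculations put its barrier?

Begin with the groups on the reacting atoms in `C[C@H:9]1[CH2:3][N:7](C)[C:4]1=O>>C[CH:9]=[CH2:3].C[N:7]=[C:4]=O`. The step drawn here, read from left to right, is a [2+2] cycloreversion of a beta-lactam to an alkene and an isocyanate. The reactant `C[C@H:9]1[CH2:3][N:7](C)[C:4]1=O` is a four-membered ring of C9, C3, N7 and C4. C9 carries a methyl group and one hydrogen, and it is the ring's one stereocentre. C3 is a methylene carbon. N7 is the amide nitrogen and carries a methyl group, and C4 is the carbonyl carbon joined to it. Two ring bonds break, C9-C4 and C3-N7. The new molecules are propene, `[CH2:3]=[CH:9]C`, in which C9-C3 rises to a double bond, and methyl isocyanate, `C[N:7]=[C:4]=O`, in which N7-C4 rises to a double bond, leaving C4 with double bonds to N7 and to oxygen.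

Gas phase, electronic energies, barriers from the reactant at its lowest located minimum; the geometries come from B3LYP-D3(BJ)/def2-SVP. 58.1 kcal/mol at B3LYP-D3(BJ)/def2-SVP, 53.4 kcal/mol at B3LYP-D3(BJ)/def2-TZVP: this step's barrier moves by -4.7 kcal/mol between the two. Eight of ten of the 43 steps of its class computed alike show a move between -5.3 kcal/mol and -4.2 kcal/mol, with a median of -4.8 kcal/mol: this step lies inside that span. For a next step computed alike expect the barrier at B3LYP-D3(BJ)/def2-TZVP within 0.6 kcal/mol of its barrier at B3LYP-D3(BJ)/def2-SVP plus the class's median: of the steps counted, eight of ten or more bear that out. With nothing added this step's barriers at B3LYP-D3(BJ)/def2-SVP and at B3LYP-D3(BJ)/def2-TZVP lie 4.7 kcal/mol apart; adding the median gives 53.3 kcal/mol and leaves 0.1 kcal/mol: within the allowance. The 43 steps counted include this step.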